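`c1ccc([C:9]#[N+:4][S-:1])cc1.Cl[C:5]#[CH:6]>>Cl[c:5]1[c:9](-c2ccccc2)[n:4][s:1][cH:6]1`

`c1ccc([C:9]#[N+:4][S-:1])cc1.COC[C:5]#[CH:6]>>COC[c:5]1[c:9](-c2ccccc2)[n:4][s:1][cH:6]1`

The two reactions drawn here belong to one class: read from left to right, each is a 1,3-dipolar cycloaddition of a nitrile sulfide to an alkyne.

One thing differs between the two drawings: the group on C5 of the alkyne, a chlorine atom in the chloro member and a methoxymethyl group in the methoxymethyl member, joined there through its methylene carbon. Everything else is shared. The nitrile sulfide is the same molecule in both: a phenyl ring on C9, C9 triple-bonded to N4, N4 bonded to S1, with the positive formal charge on N4 and the negative one on S1. The alkyne is terminal: C5 is triple-bonded to C6, and C6 carries a hydrogen. Two bonds form, C9-C5 and S1-C6, and no bond breaks as drawn. C9-N4 and C5-C6 are triple bonds on the left and ring bonds on the right. That puts the changed group directly on a bond-forming atom. Each product has a five-membered ring, an isothiazole, carrying the phenyl ring. Round the ring the atoms run S1, N4, C9, C5, C6: phenyl on C9, the chlorine or the methoxymethyl group on C5, hydrogen on C6.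

Each structure is the one optimised at B3LYP-D3(BJ)/def2-SVP, whatever the level of its energy; a barrier means, for both members, the height above the separated molecules; gaps of 1.0 kcal/mol or less are left uncalled; the numbers compared are electronic energies in the gas phase.

At M06-2X/def2-TZVP one finds a barrier of 14.5 kcal/mol for the chloro member and of 12.9 kcal/mol for the methoxymethyl member: the methoxymethyl member has the lower barrier, by 1.6 kcal/mol.

The barriers at ωB97M-V/def2-TZVP are 12.4 kcal/mol for the chloro member and 10.8 kcal/mol for the methoxymethyl member; the gap is 1.6 kcal/mol, and the lower barrier is the methoxymethyl member's.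

From M06-2X/def2-TZVP to ωB97M-V/def2-TZVP the chloro member's barrier moves by -2.1 kcal/mol and the methoxymethyl member's by -2.1 kcal/mol; the gap, the methoxymethyl member's barrier less the chloro member's, stays at -1.6 kcal/mol: unchanged to the tenth.

Taking the counted pairs of the class together, 434 pairs of 325 reactions, the same change of level moves a barrier by 2.0 kcal/mol in the median and a pair's gap by 0.1 kcal/mol, sizes without sign; eight of ten gaps move by 0.4 kcal/mol or less; of the 162 pairs whose gap is called at M06-2X/def2-TZVP, the order at ωB97M-V/def2-TZVP is the same in 135, the reverse in none and too close to call in 27; this pair is among those counted.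

When a further pair of the class is taken up, take the gap at M06-2X/def2-TZVP as the estimate of the gap at ωB97M-V/def2-TZVP, usually to within 0.4 kcal/mol; a single barrier is another matter: its median move, 2.0 kcal/mol, is at least twice the gap's, 0.1 kcal/mol; the 0.4 kcal/mol comes from the spread of the gaps' moves and says nothing of the error of either level.

This pair's own move of the gap, 0.0 kcal/mol, lies within the 0.4 kcal/mol that covers eight cases of ten; the order of the two holds, with the methoxymethyl member the lower at M06-2X/def2-TZVP as at ωB97M-V/def2-TZVP.

How often such an estimate holds was counted on some computed cases of the class; for further cases it may hold less often.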